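`COc1ccc([C:3]2=[CH:6][CH2:8][N:4]=[N:9][CH2:1]2)cc1`

Take C8-N4 and C1-N9 in this reaction, and keep your eye on both of them: `COc1ccc([C:3]2=[CH:6][CH2:8][N:4]=[N:9][CH2:1]2)cc1>>COc1ccc([C:3]([CH:6]=[CH2:8])=[CH2:1])cc1.[N:4]#[N:9]`. The step drawn here, read from left to right, is a retro-Diels-Alder loss of dinitrogen from a 3,6-dihydropyridazine to a diene. What do you have on the left? You have one molecule, a six-membered ring of four carbon atoms and two adjacent nitrogen atoms, with one carbon-carbon double bond and one nitrogen-nitrogen double bond. What do you have on the right? There are two molecules: an open-chain diene carrying an aromatic substituent, and dinitrogen. Which bonds are gone? C8-N4 breaks and C1-N9 breaks, and N4 and N9 leave as one molecule. Which bonds are new? No atom takes a new partner here; what you see on the product side are new double and triple bonds between old partners. C8-C6 rises to a double bond, C3-C1 rises to a double bond, and N9-N4 rises to a triple bond, while C6-C3 drops to a single bond. What sits at the reacting atoms? C1 and C8 each carry two hydrogens and become the methylene ends of the diene. C6 carries one hydrogen. C3 carries none; its substituent is a phenyl ring with a methoxy group para to C3. Only the level of the energy changes: the geometries are those of B3LYP-D3(BJ)/def2-SVP; all energies are electronic energies in the gas phase; reaction energies are differences between the separate, relaxed molecules of the two sides. The reaction energy of this step is -29.5 kcal/mol at B3LYP-D3(BJ)/def2-SVP, -35.3 kcal/mol at ωB97M-V/def2-TZVP: a shift of -5.8 kcal/mol. Over 345 counted steps of this class, the median shift is -5.0 kcal/mol, with eight of ten between -6.5 kcal/mol and -3.4 kcal/mol; this step, one of those counted, lies inside that span. For a further step in this class, the class's rule gives its reaction energy at ωB97M-V/def2-TZVP as the one at B3LYP-D3(BJ)/def2-SVP less 5.0 kcal/mol, usually to within 1.6 kcal/mol, that span's farthest reach from its median; the margin tells how well the one level can stand in for the other in this class, not how accurate either is. For this step the rule yields -29.5 kcal/mol less 5.0 kcal/mol, that is -34.5 kcal/mol; at ωB97M-V/def2-TZVP the calculation gives -35.3 kcal/mol, 0.8 kcal/mol away, inside the margin.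

How often such an estimate holds was counted on some computed cases of the class; for further cases it may hold less often.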